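`N[N:7]1[C:2](=O)[O:5][CH:4]1O`

Four atoms carry everything that changes in this step: C4, O5, C2 and N7. In the reactant `N[N:7]1[C:2](=O)[O:5][CH:4]1O` they are joined one to the next, and at the saddle point the reacting atoms form a ring of four atoms. What has to happen for this molecule to come apart? The drawn structures answer that much. C4-N7 breaks, and C2-O5 breaks. On the one side, C4-O5 rises to a double bond, and the fragment that keeps the hydroxyl group leaves as `O=CO`. On the other side, N7-C2 rises to a double bond, and the fragment that keeps the amino group and the carbonyl oxygen leaves as `NN=C=O`. One molecule goes in and two come out.

So much can be read from the drawings. The height of the climb cannot. Before any value is quoted, a sceptic wants to know what kind of value it is and from where it is counted. The convention is this: barriers are counted from the minimum at the reactant end of the path; unless something else is named they are given in electronic energy, in the gas phase, at B3LYP-D3(BJ)/def2-SVP. The saddle point and the minima on both sides were optimised at that level, and every other level is a single point on those structures.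

How high is the climb at the geometry's own level? The calculation gives a barrier of 28.7 kcal/mol in electronic energy above the minimum at the reactant end of the path at B3LYP-D3(BJ)/def2-SVP in the gas phase. And where does the path end? Across the step it gives a reaction energy of 1.2 kcal/mol in electronic energy between the minima at the two ends of the path at B3LYP-D3(BJ)/def2-SVP in the gas phase.

How firmly does such a value stand once the level is changed? Begin with the same functional and the same basis set, leaving out only the dispersion term. The calculation then gives a barrier of 28.6 kcal/mol in electronic energy above the minimum at the reactant end of the path at B3LYP/def2-SVP//B3LYP-D3(BJ)/def2-SVP in the gas phase. Set against the starting level, going from B3LYP-D3(BJ)/def2-SVP to B3LYP/def2-SVP//B3LYP-D3(BJ)/def2-SVP, in electronic energy in the gas phase, moves the barrier, counted from the minimum at the reactant end of the path, by 0.0 kcal/mol, which counts as about the same. For the two ends of the path it gives a reaction energy of 0.4 kcal/mol in electronic energy between the minima at the two ends of the path at B3LYP/def2-SVP//B3LYP-D3(BJ)/def2-SVP in the gas phase.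

What does another functional with another basis set give? The next single points yield a barrier of 32.8 kcal/mol in electronic energy above the minimum at the reactant end of the path at M06-2X/def2-TZVP//B3LYP-D3(BJ)/def2-SVP in the gas phase. As for the shift, going from B3LYP-D3(BJ)/def2-SVP to M06-2X/def2-TZVP//B3LYP-D3(BJ)/def2-SVP, in electronic energy in the gas phase, raises the barrier, counted from the minimum at the reactant end of the path, by 4.1 kcal/mol. Alongside that the calculation gives a reaction energy of 4.7 kcal/mol in electronic energy between the minima at the two ends of the path at M06-2X/def2-TZVP//B3LYP-D3(BJ)/def2-SVP in the gas phase.

One functional remains, with the same basis set as the one just used. Here the calculation gives a barrier of 31.8 kcal/mol in electronic energy above the minimum at the reactant end of the path at ωB97M-V/def2-TZVP//B3LYP-D3(BJ)/def2-SVP in the gas phase, and across the step a reaction energy of 5.2 kcal/mol in electronic energy between the minima at the two ends of the path at ωB97M-V/def2-TZVP//B3LYP-D3(BJ)/def2-SVP in the gas phase. Against the geometry's own level, going from B3LYP-D3(BJ)/def2-SVP to ωB97M-V/def2-TZVP//B3LYP-D3(BJ)/def2-SVP, in electronic energy in the gas phase, raises the barrier, counted from the minimum at the reactant end of the path, by 3.2 kcal/mol.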